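`F[C:9][F:5].CC(=O)N(C)[C:8]#[C:7]c1ccccc1`

Two fluorine atoms sit on the carbon C9, a phenyl ring on the alkyne carbon C7 and an amide nitrogen on the alkyne carbon C8 in the step `F[C:9][F:5].CC(=O)N(C)[C:8]#[C:7]c1ccccc1>>CC(=O)N(C)[C:8]1=[C:7](c2ccccc2)[C@@:9]1(F)[F:5]`. As drawn, from left to right, this step is an addition of a singlet carbene to an alkyne (a cyclopropene forms). The carbene is difluorocarbene: C9 carries two bonds, both to fluorine, one of them to F5, and no formal charge. The other molecule is a neutral alkyne with one triple bond, C8-C7, and its two ends differ. C7 bears the phenyl ring, bonded through one carbon of that ring. C8 bears a nitrogen atom, and that nitrogen has three substituents: C8, a methyl group and an acetyl group, whose carbonyl carbon is bonded directly to the nitrogen. The amide carbonyl stands one atom away from C8, across the nitrogen, while the phenyl ring stands directly on C7. No hydrogen atom stands on C7, C8 or C9, and none moves in this step. The atoms that change their bonding are three carbons, one from the carbene and two from the alkyne. Two bonds form, C9-C8 and C9-C7, both at the same carbon C9, and no bond breaks. The drawn product contains a new three-membered ring of C7, C8 and C9. In it C8-C7 is a double bond in place of the triple bond, each alkyne carbon keeps its substituent, and C9 now bears two fluorine atoms and two ring bonds. On geometries from B3LYP-D3(BJ)/def2-SVP throughout: electronic energies in the gas phase, with barriers from the complex of the two partners. The barriers here count from the complex to which the two molecules first bind: at B3LYP-D3(BJ)/def2-SVP it lies 6.0 kcal/mol below them, and from them the barrier would read -0.4 kcal/mol, a negative number. Keep basis-set superposition in mind: with a double-zeta basis, partners that sit close use each other's basis functions, so the complex and the saddle point both come out a few kcal/mol too low relative to the separated molecules. This step's barrier reads 5.6 kcal/mol at B3LYP-D3(BJ)/def2-SVP and 9.9 kcal/mol at ωB97M-V/def2-TZVP, a move by +4.3 kcal/mol. Over 111 steps of the class, computed alike, that change has a median of +3.5 kcal/mol; its middle eight tenths run from +2.4 kcal/mol to +5.5 kcal/mol: this step lies inside that span. What to allow for on a next step of this class computed alike: 2.0 kcal/mol around the barrier at B3LYP-D3(BJ)/def2-SVP with the class's median added, as in eight of ten or more of these steps. For this step the sum is 9.1 kcal/mol and the barrier at ωB97M-V/def2-TZVP 9.9 kcal/mol: 0.8 kcal/mol apart, within the allowance; with nothing added the two barriers lie 4.3 kcal/mol apart; this step is itself among the 111 steps counted.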